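`Fc1ccccc1[C:3]#[N+:7][S-:2].CS[CH:4]=[CH2:9]>>CS[C@H:4]1[S:2][N:7]=[C:3](c2ccccc2F)[CH2:9]1`

`Fc1ccccc1[C:3]#[N+:7][S-:2].C[CH:4]=[CH2:9]>>C[C@H:4]1[S:2][N:7]=[C:3](c2ccccc2F)[CH2:9]1`

As drawn, from left to right, either reaction is a 1,3-dipolar cycloaddition of a nitrile sulfide to an alkene.

The methylthio member and the methyl member start from the same nitrile sulfide, `Fc1ccccc1[C:3]#[N+:7][S-:2]`. This molecule holds a chain of three atoms, with a triple bond C3-N7, a positive formal charge on N7 and a negative formal charge on S2. C3 carries a phenyl ring with fluorine on the ring carbon next to the point of attachment. The partner in each member is an alkene with the double bond C9-C4, where C9 is a terminal methylene carbon. In both members two bonds form, C3-C9 and S2-C4, and no bond breaks as drawn. C3-N7 ends as a double bond, and C9-C4 drops to a single bond. S2 and N7 stay joined, so a ring of five atoms closes: S2, N7, C3, C9 and C4. The one group that is changed sits on C4, an atom that gains a bond. In the methylthio member, that group is joined to C4 through its sulfur, and the alkene is methyl vinyl sulfide. In the methyl member, the group is a methyl group, and the alkene is propene. Each product carries the fluorophenyl group on C3 and the changed group on C4, with C9 as the ring methylene.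

The zero of both barriers is the separated molecules; the energies at both levels rest on the geometries optimised at B3LYP-D3(BJ)/def2-SVP; two barriers that lie 1.0 kcal/mol or less apart count as too close to call; all barriers here are electronic energies in the gas phase.

For the methylthio member the barrier at B3LYP-D3(BJ)/def2-SVP is 4.5 kcal/mol, for the methyl member it is 5.4 kcal/mol, a gap of 0.9 kcal/mol: too close to call.

At ωB97M-V/def2-TZVP one finds a barrier of 10.8 kcal/mol for the methylthio member and of 9.6 kcal/mol for the methyl member; the gap is 1.2 kcal/mol, and the lower barrier is the methyl member's.

The change from B3LYP-D3(BJ)/def2-SVP to ωB97M-V/def2-TZVP moves the methylthio member's barrier by +6.3 kcal/mol and the methyl member's by +4.2 kcal/mol: the gap (the methyl member's barrier less the methylthio member's) goes from +0.9 kcal/mol to -1.2 kcal/mol and so moves by 2.1 kcal/mol.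

With 522 pairs of 364 reactions of this class counted, barriers move by 5.1 kcal/mol in the median, gaps by 0.4 kcal/mol, each taken without its sign; in eight of ten pairs the gap moves by 0.8 kcal/mol at most; of the 284 pairs whose gap is called at B3LYP-D3(BJ)/def2-SVP, the order at ωB97M-V/def2-TZVP is the same in 243, the reverse in none and too close to call in 41; this pair is one of those counted.

Turning to a further pair of the class, carry the gap over from B3LYP-D3(BJ)/def2-SVP to ωB97M-V/def2-TZVP unchanged and allow 0.8 kcal/mol, which covers eight cases of ten; the barriers themselves move at least twice as far: 5.1 kcal/mol in the median against 0.4 kcal/mol; what is counted is what the change of level does to a pair's gap, not the error of either level.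

For this pair the gap's move is 2.1 kcal/mol: beyond the 0.8 kcal/mol that covers eight cases of ten; too close to call at B3LYP-D3(BJ)/def2-SVP, the pair's order is called at ωB97M-V/def2-TZVP: the methyl member has the lower barrier.

How often such an estimate holds was counted on some computed cases of the class; for further cases it may hold less often.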